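The structures: `C[C:2](=[O:7])/[CH:5]=[C:4](/c1cccnc1)[CH3:8]>>C/[C:2]([OH:7])=[CH:5]/[C:4](c1cccnc1)=[CH2:8]`.

The forecaster thought of distance: a hydrogen would have to move between two atoms that lie far apart in the reactant.

As drawn, from left to right, this step is a [1,5] sigmatropic shift of hydrogen from a methyl group, cis to the carbonyl group, to the oxygen of an enone or enal, giving a dienol.

Which atoms take part? H8 sits on the methyl carbon C8, and C8 is bonded to C4, which also bears the pyridine ring. C4 is double-bonded to C5, C5 is bonded to C2, and C2 carries a second methyl group and the carbonyl oxygen O7. As drawn, H8-O7 forms and H8-C8 breaks. C8-C4 rises to a double bond, and C5-C2 rises to a double bond. C4-C5 drops to a single bond, and C2-O7 drops to a single bond.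

How hard should that be? The forecaster reasoned that the move would be demanding. It argued that the chain would have to pucker to bring a methyl hydrogen near the oxygen. From this demand the forecaster guessed a figure for the barrier.

Where should the transition state lie? The forecaster judged the step to be uphill, since the carbonyl group would be lost and a weaker enol double bond and a hydroxyl gained. The forecaster concluded that the transition state should lie on the product side and be late. It expected the breaking carbon-hydrogen bond to be stretched more than the forming oxygen-hydrogen bond would be lengthened relative to its final value. The forecaster guessed a length for each of the two bonds to the moving hydrogen.

Now the energies. Energies are given in electronic energy at M06-2X/def2-TZVP//B3LYP-D3(BJ)/def2-SVP in the gas phase and a barrier is counted from the minimum at the reactant end of the path, unless something else is named. The step carries a 7.3 kcal/mol reaction energy between the minima at the two ends of the path, in electronic energy at M06-2X/def2-TZVP//B3LYP-D3(BJ)/def2-SVP in the gas phase. For the climb itself the calculation gives a barrier that comes to 28.4 kcal/mol above the minimum at the reactant end of the path, in electronic energy at M06-2X/def2-TZVP//B3LYP-D3(BJ)/def2-SVP in the gas phase. The blind forecast of 40.0 kcal/mol for the barrier in electronic energy above the minimum at the reactant end of the path at M06-2X/def2-TZVP//B3LYP-D3(BJ)/def2-SVP in the gas phase lies 11.6 kcal/mol over the calculated value.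

What of the carbon side of the moving hydrogen? The path starts from H8-C8 at 1.09 Å at the reactant end of the path. The optimised structure of the saddle region has H8-C8 at 1.39 Å at the transition state. The forecast of 1.38 Å for H8-C8 is 0.01 Å shorter than the calculated value and counts as a hit.

And the oxygen side? The path ends with H8-O7 at 0.97 Å at the product end of the path. Against that stands H8-O7 at 1.24 Å at the transition state. The forecast of 1.28 Å for H8-O7 is 0.04 Å longer than the calculated value and counts as a hit.

What happens to the electrons on the way? Bond orders are Wiberg bond orders in the IAO basis and charges are IAO charges, at B3LYP-D3(BJ)/def2-SVP. The moving hydrogen carries 0.17 e on H8 at the reactant end of the path and then 0.27 e on H8 at the transition state. The carbon it leaves carries -0.41 e on C8 at the reactant end of the path and then -0.47 e on C8 at the transition state. The oxygen that receives it carries -0.42 e on O7 at the reactant end of the path and then -0.43 e on O7 at the transition state.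

How far have the bonds come at the top of the climb? The two bonds to the moving hydrogen show a bond order of 0.42 for H8-O7 and a bond order of 0.43 for H8-C8. Among the heavy atoms stand a bond order of 1.34 for C8-C4 and a bond order of 1.36 for C5-C2. Beside them stand a bond order of 1.36 for C4-C5 and a bond order of 1.41 for C2-O7. Along the path the bonds change in one stage. H8-O7 stands at 51% of its change in bond order at the transition state. H8-C8 stands at 55% of its change in bond order. H8-C8 and H8-O7 are about equally far along at the transition state. On average the two forming and breaking bonds stand at 53% of their change in bond order at the transition state. The structure has a synchronicity of 0.96 at the transition state.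

There remains the position of the transition state on the path. The blind forecast that the transition state would be late does not hold: the transition state is central.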